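Notes for later, starting from the drawing: `C[N-:7][N+:4]#[C:9]C(F)(F)F.CC(=O)OCC[C:1]#[CH:3]>>CC(=O)OCC[c:1]1[n:7](C)[n:4][c:9](C(F)(F)F)[cH:3]1`. In the left-hand partner a methyl group sits on N7, which carries the formal negative charge. Next to it stands N4 with the formal positive charge, and a triple bond runs from N4 to C9, which bears the trifluoromethyl group. In the right-hand partner the triple bond joins C1 and C3. C3 is the terminal carbon and carries one hydrogen. C1 carries a chain of two methylene groups that leads to the oxygen of the acetate ester.

As drawn, from left to right, this step is a 1,3-dipolar cycloaddition of a nitrile imine to an alkyne.

Two bonds form as drawn: C9-C3 and N7-C1. The product holds a five-membered ring of N7, N4, C9, C3 and C1. The methyl group stays on N7, the trifluoromethyl group on C9, and the ester chain on C1, so C1 is the ring carbon next to N7. C3 keeps its hydrogen and lies between C9 and C1. The atoms of N4-N7, C9-N4 and C3-C1 stay joined in that ring.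

A note on conventions: energies are given in electronic energy at B3LYP-D3(BJ)/def2-SVP in the gas phase, unless something else is named, and a barrier is counted from the complex of the two partners. Also, by bond order is meant the Wiberg bond order in the IAO basis, by charge the IAO charge.

Where on the way does the transition state lie? The transition state lies at 17% of the stretch of the path in which the bonds change. And how far have the bond changes come at that point? Judged by how far the bond changes have come at the transition state, 15% on average (under 40% early, over 60% late), the transition state is early; the per cent of the stretch says where it lies on the way, which is another measure. How high is that transition state? The climb comes out as a barrier of 10.4 kcal/mol in electronic energy above the complex of the two partners at B3LYP-D3(BJ)/def2-SVP in the gas phase. Right beside it stands a barrier of 13.0 kcal/mol in electronic energy above the complex of the two partners at ωB97M-V/def2-TZVP//B3LYP-D3(BJ)/def2-SVP in the gas phase.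

Next, look at the distances C9-C3 and N7-C1. At 26% of the stretch of the path in which the bonds change the electronic energy at B3LYP-D3(BJ)/def2-SVP in the gas phase is 8.7 kcal/mol above the complex of the two partners, with C9-C3 at 2.04 Å (bond order 0.43), N7-C1 at 2.59 Å (0.23).

Do the two new bonds change together or one after the other? Along the path C9-C3 changes before N7-C1. Where along the stretch does each bond reach the midpoint of its change? C9-C3 reaches half of its change at 36% of the stretch of the path in which the bonds change, and N7-C1 reaches half of its change at 61% of that stretch. Along the path the bonds change in one stage.

Now back to the pairs C9 with C3 and N7 with C1. At 99% of the stretch of the path in which the bonds change the electronic energy at B3LYP-D3(BJ)/def2-SVP in the gas phase is 88.5 kcal/mol below the complex of the two partners, with C9-C3 at 1.43 Å (bond order 1.27), N7-C1 at 1.49 Å (1.16).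

From the point at 99% of that stretch the energy has 22.1 kcal/mol yet to fall to the minimum at the product end of the path. The calculation gives a -110.6 kcal/mol reaction energy in electronic energy between the minima at the two ends of the path at B3LYP-D3(BJ)/def2-SVP in the gas phase.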